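Which bonds have to be made and broken in `FC(F)[C:2]#[N+:3][S-:4].C[C:6](C)=[N:7]C(F)(F)F>>C[C:6]1(C)[C:2](C(F)F)=[N:3][S:4][N:7]1C(F)(F)F`, and what do the two molecules on the left become?

C2-C6 and S4-N7 are the two new bonds; no bond is broken outright, while C2-N3 goes from triple to double and C6-N7 drops to a single bond.

As drawn, from left to right, this step is a 1,3-dipolar cycloaddition of a nitrile sulfide to an imine.

This way round is one of two ways in which these two partners could add; calculation alone does not settle which way such partners take in an experiment.

On the left stands the nitrile sulfide `FC(F)[C:2]#[N+:3][S-:4]`. Its C2 bears a difluoromethyl group and is joined by the triple bond to N3. N3 carries the formal positive charge and is joined to S4, which carries the formal negative charge. Beside it stands the imine `C[C:6](C)=[N:7]C(F)(F)F`. Its C6 bears two methyl groups and is joined by the double bond to N7, and N7 bears a trifluoromethyl group.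

On the right stands one neutral molecule, `C[C:6]1(C)[C:2](C(F)F)=[N:3][S:4][N:7]1C(F)(F)F`, with one five-membered ring and no formal charges. The ring runs from C6 through C2, N3, S4 and N7 back to C6. C6 now has four single bonds, to its two methyl carbons, to C2 and to N7. S4 stands between N3 and N7, and N7 has three single bonds, to S4, to C6 and to the carbon of its trifluoromethyl group.

Reaction energies are differences between the separate, relaxed molecules of the two sides; the energies are electronic, in the gas phase; the two levels differ in how the energy is computed, not in the structures: the geometries are those of B3LYP-D3(BJ)/def2-SVP.

At B3LYP-D3(BJ)/def2-SVP this step's reaction energy is -33.4 kcal/mol; at ωB97M-V/def2-TZVP it is -41.5 kcal/mol; that is a shift of -8.1 kcal/mol.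

Over 69 counted steps of this class, the same change of level shifts the reaction energy by -5.4 kcal/mol in the median, by -6.8 kcal/mol to -4.4 kcal/mol in eight of ten; not among those counted, this step lies under that span.

For a further step of this class, take 5.4 kcal/mol off the value at B3LYP-D3(BJ)/def2-SVP, and the result estimates that step's reaction energy at ωB97M-V/def2-TZVP, give or take 1.4 kcal/mol (how far that span reaches from its median); the margin tells how well the one level can stand in for the other in this class, not how accurate either is.

Applied to this step, the rule turns -33.4 kcal/mol into -38.8 kcal/mol (less 5.4 kcal/mol); the calculation at ωB97M-V/def2-TZVP has -41.5 kcal/mol; the difference, 2.7 kcal/mol, is outside the margin.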